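In `O=C(C(F)(F)F)[C:8]([CH2:1][CH2:6][CH:2]=[CH2:9])=[CH2:5]>>O=C(C(F)(F)F)[C:8](=[CH2:1])[CH2:5][CH2:9][CH:2]=[CH2:6]`, one substituent stands on the chain of C5, C8, C1, C6, C2 and C9: a ketone carbonyl bearing a trifluoromethyl group, attached at C8. Two carbons sit next to C8. One is C5, a methylene end joined to C8 by a double bond; the other is C1, a methylene group within the chain. Beyond C1 lies C6, another methylene group, then C2, which carries one hydrogen, and the other methylene end, C9, joined to C2 by a double bond.

As drawn, C9-C5 forms and C6-C1 breaks. C9-C2 drops to a single bond, C8-C5 drops to a single bond, C2-C6 rises to a double bond and C1-C8 rises to a double bond. The carbonyl group stays on C8. In the product C1 is the methylene end on C8, and C5 is a methylene group within the chain. Without labels, the reactant reads `C=CCCC(=C)C(=O)C(F)(F)F` and the product `C=CCCC(=C)C(=O)C(F)(F)F`, one and the same constitution.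

As drawn, from left to right, this step is a Cope rearrangement.

At the saddle point the calculation has the reacting atoms in a ring of six, lying roughly as in the boat form of cyclohexane. How high is the climb to that saddle point, and which number is meant when one speaks of its barrier? This saddle point carries several correct barriers, which differ in the kind of energy.

As the convention for what comes now, barriers are counted from the reactant at its lowest located minimum; unless something else is named they are given in electronic energy, in the gas phase, at ωB97M-V/def2-TZVP//B3LYP-D3(BJ)/def2-SVP. For the bare electronic energy, the step has a 42.8 kcal/mol barrier in electronic energy above the reactant at its lowest located minimum at ωB97M-V/def2-TZVP//B3LYP-D3(BJ)/def2-SVP in the gas phase. Zero-point energy is the next term, and with it the step has a 41.8 kcal/mol barrier in electronic energy with zero-point energy above the reactant at its lowest located minimum at ωB97M-V/def2-TZVP//B3LYP-D3(BJ)/def2-SVP in the gas phase.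

Turning to enthalpy, going from electronic energy to enthalpy at B3LYP-D3(BJ)/def2-SVP in the gas phase lowers the barrier, counted from the reactant at its lowest located minimum, by 1.6 kcal/mol. On the enthalpy scale the calculation reports a 41.2 kcal/mol barrier in enthalpy above the reactant at its lowest located minimum at ωB97M-V/def2-TZVP//B3LYP-D3(BJ)/def2-SVP in the gas phase.

With the harmonic treatment, the step shows a 43.6 kcal/mol barrier in free energy (harmonic, 1 atm) above the reactant at its lowest located minimum at ωB97M-V/def2-TZVP//B3LYP-D3(BJ)/def2-SVP in the gas phase. Going from electronic energy to free energy (harmonic, 1 atm) at B3LYP-D3(BJ)/def2-SVP in the gas phase moves the barrier, counted from the reactant at its lowest located minimum, by 0.8 kcal/mol, which counts as about the same. The treatment of low modes is the next choice. Treated after Grimme, they leave the step with a 42.9 kcal/mol barrier in free energy (low modes after Grimme, 1 atm) above the reactant at its lowest located minimum at ωB97M-V/def2-TZVP//B3LYP-D3(BJ)/def2-SVP in the gas phase.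

The standard state of a free energy for a dissolved species is the fixed concentration of that species to which the free energy is referred. Moved to that reference, the harmonic treatment gives a 43.6 kcal/mol barrier in free energy (harmonic, 1 M) above the reactant at its lowest located minimum at ωB97M-V/def2-TZVP//B3LYP-D3(BJ)/def2-SVP in the gas phase. With low modes after Grimme, that reference gives a 42.9 kcal/mol barrier in free energy (low modes after Grimme, 1 M) above the reactant at its lowest located minimum at ωB97M-V/def2-TZVP//B3LYP-D3(BJ)/def2-SVP in the gas phase.

Where does the step lead? The step has a -2.6 kcal/mol reaction energy in electronic energy between the minima at the two ends of the path at B3LYP-D3(BJ)/def2-SVP in the gas phase. It also has a -2.5 kcal/mol reaction energy in electronic energy between the minima at the two ends of the path at ωB97M-V/def2-TZVP//B3LYP-D3(BJ)/def2-SVP in the gas phase.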